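`CC(=O)[C-:1]([N+:2](c1c(F)c(F)c(F)c(F)c1F)=[CH2:7])[C:3](C)=[O:6]`

Two acetyl groups stand on C1, and a pentafluorophenyl ring stands on N2, in this step: `CC(=O)[C-:1]([N+:2](c1c(F)c(F)c(F)c(F)c1F)=[CH2:7])[C:3](C)=[O:6]>>CC(=O)[C:1]1=[C:3](C)[O:6][CH2:7][N:2]1c1c(F)c(F)c(F)c(F)c1F`.

As drawn, from left to right, this step is a ring closure of an acyl azomethine ylide to a 4-oxazoline.

What is the molecule on the left? It is overall neutral, with a formal minus charge on C1 and a formal plus charge on N2. N2 is double-bonded to the methylene carbon C7. The two acetyl groups on C1 are alike as drawn; in one of them C3 is the carbonyl carbon and O6 its oxygen, and this is the one that reacts.

What is the molecule on the right? It carries no formal charges. Beside the aryl ring it holds a five-membered ring of three carbons, one nitrogen and one oxygen.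

How many molecules stand on each side? The left side holds one molecule and the right side one, and the atoms are the same on both.

Which bond is new on the right? C7-O6 forms and closes the five-membered ring.

Which bonds are gone? No pair of bonded atoms comes apart as drawn. What goes is double-bond character: N2-C7 drops to a single bond, and C3-O6 drops to a single bond. C1-C3 rises to a double bond.

What are the reacting atoms on the right? O6 is a ring oxygen with two single bonds, N2 is a nitrogen with three single bonds, and C1 and C3 are the two ends of the ring's double bond.

A reaction energy here is the product side's energy less the reactant side's, taken between the reactant and the product, each at its lowest located minimum; throughout this class one molecule becomes another; energies, geometries and harmonic frequencies alike come from B3LYP-D3(BJ)/def2-SVP, gas phase; 298.15 K, every species an ideal gas at 1 atm; the entropy term means minus the temperature times the entropy of the product side less that of the reactant side, so lost entropy shows as a plus.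

This step has an electronic reaction energy of -17.9 kcal/mol; in free energy it stands at -16.3 kcal/mol: a correction of +1.6 kcal/mol.

By itself the entropy term is +0.9 kcal/mol: no molecule is gained or lost, so almost none of the free motion becomes vibration, or vibration free motion; the rest of the correction, +0.7 kcal/mol, is zero-point energy and thermal enthalpy.

Leaving the class aside and counting all 17,607 computed steps in which one molecule becomes another, none larger than 26 non-hydrogen atoms, the correction has a median of +0.1 kcal/mol, and four in five lie between -1.6 kcal/mol and +3.1 kcal/mol; for any such step of a class not counted here the rule by the count of molecules lets the electronic reaction energy stand as the estimate; margin 3.0 kcal/mol.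

In this one class 55 steps are counted: median correction +1.3 kcal/mol, four fifths of them between +0.8 kcal/mol and +1.8 kcal/mol; this step lies inside that range.

The class's own rule puts the reaction energy in free energy of a further step of the class at its electronic reaction energy plus 1.3 kcal/mol, margin 0.5 kcal/mol, and at least four in five of the counted corrections lie that near the median; it is the correction's spread that the margin measures: how accurate the reaction energy is at this level is another matter.

Here the rule by the count of molecules leaves -17.9 kcal/mol as it stands, and the calculation gives -16.3 kcal/mol: a gap of 1.6 kcal/mol, inside that rule's margin of 3.0 kcal/mol.

By the class's median, -17.9 kcal/mol plus 1.3 kcal/mol, the estimate for this step is -16.6 kcal/mol: a gap of 0.3 kcal/mol to the computed -16.3 kcal/mol, inside the class's margin of 0.5 kcal/mol; of the two the class's rule lands nearer.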